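Let us begin where the forecaster began, with this on the board: `FC(F)(F)c1ccc(-c2c3ccn(c3ccc2)-c2c[cH:6][cH:5][c:2](c2)NS(c2ccc(cc2)S(=O)(=O)C)(=O)=O)cc1.[C:8](F)(F)F>>FC(F)(F)c1ccc(-c2c3ccn(c3ccc2)C2C=[CH:6][C@H:5]([C:2](NS(=O)(c3ccc(cc3)S(=O)(=O)C)=O)C=2)[C:8](F)(F)F)cc1`. The forecaster thought of a strongly electrophilic, very reactive radical meeting a ring carbon. In kind, the step is an addition of a small carbon radical to a carbon of a six-membered aromatic ring.

We read the drawing slowly, as we always should at a board. C8 carries three fluorines and the unpaired electron. C5 is a ring carbon with one hydrogen, bonded to C6 and to C2, and C2 carries the sulfonamide nitrogen. The one bond drawn as forming is C5-C8. In the drawn product C5 holds both its hydrogen and the trifluoromethyl group, and C2-C5 and C5-C6 each drop to a single bond.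

What did the structures suggest to somebody with no numbers at hand? The forecaster reasoned that this radical should form a strong carbon-carbon bond. The addition should then be clearly exothermic, with an early transition state. The forecaster expected the nitrogen on the neighbouring ring carbon to activate C5. The forecaster judged that the electronic barrier would be small. The forecaster reasoned that the free energy barrier would come mainly from the entropic cost of joining two species into one at standard pressure. The forecaster reasoned that an early transition state would keep the forming C5-C8 bond long.

Now we turn to the calculation. Behind the geometries and energies stands a neural network potential named OrbMol v2. Before any energy goes on the board, we agree on one convention: the scale is gas-phase free energy (Grimme's treatment of low modes, 1 atm and 298 K), from the separate molecules.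

How high is the climb? For this addition the computation finds a 13.8 kcal/mol barrier. The blind forecast of 11.0 kcal/mol for the barrier lay 2.8 kcal/mol too low. For the step as a whole we write down a reaction energy that comes to -11.0 kcal/mol between the separated, relaxed molecules of the two sides. The path was followed from one initial conformer.

The ring bonds around the attacked carbon come next, and we give them three columns on the board. Our opening column holds C2-C5 measuring 1.39 Å at the path's reactant end, beside C5-C6 measuring 1.38 Å at the reactant end of the path. For the other side of the step we write C2-C5 measuring 1.51 Å at the product end of the path, with a C5-C6 distance of 1.50 Å at the end of the path and C5-C8 measuring 1.54 Å at the path's end. Between those two columns we place C2-C5 measuring 1.42 Å at the transition state and C5-C6 measuring 1.41 Å at the saddle.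

Now the new bond. In that middle column we mark C5-C8 measuring 2.24 Å in the transition state. The forecast of 2.35 Å for C5-C8 ended up 0.11 Å too long. The potential approximates ωB97M-V/def2-TZVPD. To agree with DFT on like steps, the energy of the separated reactants was raised by four tenths of a kcal/mol.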